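Start at the reactant end of the path, before any bond has started to change. The step as drawn is `COC[C:7](=[O:5])[CH:2]=[C:4]=[O:3].[CH:6]#[CH:8]>>COC[c:7]1[o:5][cH:6][cH:8][c:4](=[O:3])[cH:2]1`.

As drawn, from left to right, this step is a [4+2] cycloaddition of an alpha-oxoketene with an alkyne to a 4H-pyran-4-one.

What are the two partners at this end? One is `COC[C:7](=[O:5])[CH:2]=[C:4]=[O:3]`, the alpha-oxoketene. Its chain runs from the ketene oxygen O3 to C4, on to C2, and then to C7, the ketone carbon that carries O5. C4 is double-bonded to both O3 and C2. The other partner is `[CH:6]#[CH:8]`, the alkyne, in which a triple bond joins C6 and C8.

Which atoms meet? The ketone oxygen O5 is joined to the alkyne carbon C6, and the ketene carbon C4 is joined to the alkyne carbon C8. Two bonds form, O5-C6 and C4-C8, and no bond breaks outright.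

What becomes of the bonds already there? O5-C7 drops to a single bond. C7-C2 rises to a double bond. C2-C4 drops to a single bond. C6-C8 goes from a triple bond to a double bond. C4-O3 is drawn as a double bond on both sides of the arrow.

What does the product look like? The product, `COC[c:7]1[cH:2][c:4](=[O:3])[cH:8][cH:6][o:5]1`, is a six-membered ring with one oxygen in it. Going round from that oxygen, the ring atoms are O5, C6, C8, C4, C2 and C7, and C7 closes back onto O5. O3 stands outside the ring as the carbonyl oxygen on C4.

What do the reacting atoms carry besides? C7 bears the methoxymethyl group: a methylene joined to C7, then an ether oxygen, then a methyl group. This group stays on C7 from one end of the path to the other, and in the product it stands on the ring carbon next to O5. C2 bears one hydrogen and lies between C7 and C4. C4 bears no hydrogen. C6 and C8 bear one hydrogen each, and the alkyne has no other substituent.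

At B3LYP-D3(BJ)/def2-SVP in the gas phase: electronic energies, counted from the complex of the two partners; a bond's progress is the share made of its change in Wiberg bond order between the path's two ends. The barrier comes to 19.9 kcal/mol, the reaction energy to -57.1 kcal/mol. The saddle point has O5-C6 at 2.17 Å (bond order 0.20) and C4-C8 at 2.11 Å (bond order 0.31).

23%: so far, on the mean, the two forming bonds have come at the saddle point; over 244 steps of the class, computed alike, the median is 24%, and the middle eight tenths run from 15% to 27%: this step lies inside that span. Halved at the median of their reaction energies, -58.4 kcal/mol, these steps show a median of 23% at the saddle points of the more downhill half and of 25% in the other half: in this class the bonds have come less far at the saddle points of the more downhill steps; this step is of the less downhill half. Three classes computed alike, in the order of their median reaction energies, each with that median and with the median of how far the bonds have come at its saddle points: this step's class, 244 steps: -58.4 kcal/mol, 24%; a [3,3]-sigmatropic rearrangement of an allylic imidate to an amide (the Overman type), 97 steps: -19.2 kcal/mol, 45%; a [1,7]-sigmatropic hydrogen shift, 344 steps: -0.8 kcal/mol, 50%. Of every 100 steps of this step's class 0 have the bond in O5-C6's place further along at the saddle point, 67 the one in C4-C8's place, and in 33 the two are level or no call can be made; for this step no call can be made. On a next step of this step's class allow for 9 points to either side of the class's median: eight of ten or more of its steps lie within that; less far the more downhill that next step is.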